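`C[C:9]([CH3:5])=[C:10](C)[CH-:8][N+:2]#[C:1]C#N>>C[C:9](=[CH2:5])/[C:10](C)=[CH:8]\[N:2]=[CH:1]\C#N`

`C[C:9]([CH3:5])=[C:10](C)[CH-:8][N+:2]#[C:1]c1cccc(Cl)c1>>C[C:9](=[CH2:5])/[C:10](C)=[CH:8]\[N:2]=[CH:1]\c1cccc(Cl)c1`

The two reactions drawn here belong to one class: read from left to right, each is a [1,6] shift of hydrogen from a methyl group, cis to the dipole on the far carbon of the vinyl group, to the nitrile carbon of a C-vinyl nitrile ylide, giving a 2-azatriene.

The cyano member and the 3-chlorophenyl member share one reacting chain, with the same labels in each. C1 is the nitrile carbon, drawn with a triple bond to N2, which carries the positive charge. N2 is joined to C8, a carbon with one hydrogen and the negative charge. C8 is joined to C10, which has a methyl group and a double bond to C9. C9 holds two methyl groups, and the carbon of one of them is C5, which holds H5.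

A synthetic chemist reads this as a hydrogen transfer from one end of the chain to the other. The H5-C1 bond forms and the H5-C5 bond breaks. In the same step, C5-C9 rises to a double bond, C10-C8 rises to a double bond, C9-C10 drops to a single bond, and C1-N2 drops to a double bond.

One group differs between the two reactions, and it sits on C1, the atom that gains H5. In the cyano member it is a cyano group. In the 3-chlorophenyl member it is a benzene ring joined through one ring carbon, with chlorine at the meta position. The group stays on C1 throughout.

The products are neutral open chains, with a methylene group at C5 on one end and an imine carbon at C1 on the other.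

Every barrier below is an electronic energy in the gas phase; no structure is optimised anew for either level: the geometries are those of B3LYP-D3(BJ)/def2-SVP; at 1.0 kcal/mol or less a gap counts as too close to call; either member's barrier starts from the reactant at its lowest located minimum.

At M06-2X/def2-TZVP the calculation gives 17.5 kcal/mol for the cyano member and 15.5 kcal/mol for the 3-chlorophenyl member: the 3-chlorophenyl member has the lower barrier, by 2.0 kcal/mol.

The cyano member comes to a barrier of 16.6 kcal/mol at ωB97M-V/def2-TZVP, the 3-chlorophenyl member to one of 14.6 kcal/mol; the gap is 2.0 kcal/mol, and the lower barrier is the 3-chlorophenyl member's.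

The barriers move by -0.9 kcal/mol for the cyano member and by -0.9 kcal/mol for the 3-chlorophenyl member between M06-2X/def2-TZVP and ωB97M-V/def2-TZVP; the gap, the 3-chlorophenyl member's barrier less the cyano member's, stays at -2.0 kcal/mol: unchanged to the tenth.

Taking the counted pairs of the class together, 123 pairs of 113 reactions, by size, the median move is 0.9 kcal/mol for a barrier and 0.1 kcal/mol for a gap, and eight gaps of ten move by 0.4 kcal/mol or less; 40 of the pairs have a gap that is called at M06-2X/def2-TZVP: at ωB97M-V/def2-TZVP the order is kept in 38 of these, turned round in none and too close to call in 2; this pair is one of those counted.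

With a further pair of the class in view, the gap at ωB97M-V/def2-TZVP is usually found within 0.4 kcal/mol of the gap at M06-2X/def2-TZVP; a barrier by itself moves by 0.9 kcal/mol in the median, at least twice as far as a gap (0.1 kcal/mol); the 0.4 kcal/mol comes from the spread of the gaps' moves and says nothing of the error of either level.

This pair's own move of the gap, 0.0 kcal/mol, lies within the 0.4 kcal/mol that covers eight cases of ten; and the order stands: the lower barrier is the 3-chlorophenyl member's at M06-2X/def2-TZVP and at ωB97M-V/def2-TZVP.

How often such an estimate holds was counted on some computed cases of the class; for further cases it may hold less often.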